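The groups on and next to the reacting atoms can be read from the drawing of the step: `COc1ccc([C:9]2=[CH:1][CH2:7][O:2][S@@:5](=O)[CH2:8]2)cc1>>COc1ccc([C:9]([CH:1]=[CH2:7])=[CH2:8])cc1.O=[S:5]=[O:2]`. On the left stands a six-membered ring of C9, C1, C7, O2, S5 and C8. C9 bears a phenyl ring with a methoxy group para to the point of attachment, and a drawn double bond joins C9 to C1, which carries one hydrogen. C7 and C8 are both methylene carbons: C7 stands between C1 and O2, and C8 stands between S5 and C9. Besides O2 and C8, S5 carries an oxygen of its own, drawn double-bonded and outside the ring, and S5 is drawn as a stereocentre. The aryl group is the one substituent on the carbon atoms of the ring.

The step drawn here, read from left to right, is a retro-hetero-Diels-Alder loss of sulfur dioxide from a sultine to a diene.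

The reactant is the sultine `COc1ccc([C:9]2=[CH:1][CH2:7][O:2][S@@:5](=O)[CH2:8]2)cc1`, and the products are the diene `[CH2:7]=[CH:1][C:9](=[CH2:8])c1ccc(OC)cc1` and sulfur dioxide `O=[S:5]=[O:2]`. Two bonds break: C8-S5 and C7-O2. C8 keeps C9 as its one neighbour among the heavy atoms, and C8-C9 rises to a double bond. C7 likewise keeps C1, and C1-C7 rises to a double bond. In the same step C9-C1 drops to a single bond, so the chain C8, C9, C1, C7 is the diene, with a methylene end at each terminus and the aryl group on the inner carbon C9. O2-S5 rises to a double bond, and S5 departs with O2 and its own oxygen as sulfur dioxide. Each of the six ring atoms thus ends in one of the two products: C9, C1, C7 and C8 in the diene, O2 and S5 in sulfur dioxide. Apart from the two breaking bonds, all four changes are changes of order between atoms already joined in the reactant. The drawings fix the end points of these changes and say nothing of their timing. The transition state in the calculation is exo, and there the reacting atoms form a ring of six atoms.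

Counted from the minimum at the reactant end of the path, the energies are electronic, at B3LYP-D3(BJ)/def2-SVP in the gas phase; how far a bond has come is measured by the share made of its change in Wiberg bond order from end to end of the path. This step's barrier is 17.8 kcal/mol and its reaction energy +5.5 kcal/mol. The saddle point has C8-S5 at 2.26 Å (bond order 0.44) and C7-O2 at 2.00 Å (bond order 0.38). The 63 steps of its class, computed alike, have a median of 56% for how far the two breaking bonds have come at the saddle point, and eight of ten lie between 52% and 57%; here it is 54% on the mean: this step lies inside that span. Halved at the median of their reaction energies, +7.4 kcal/mol, these steps show a median of 54% at the saddle points of the less uphill half and of 56% in the other half: in this class the bonds have come less far at the saddle points of the less uphill steps; this step is of the less uphill half. Three classes computed alike, in the order of their median reaction energies, each with that median and with the median of how far the bonds have come at its saddle points: a retro-Diels-Alder loss of dinitrogen from the bicyclic adduct of an azine and an alkene, 208 steps: -35.3 kcal/mol, 39%; a 4 pi electrocyclic ring closure of a pentadienyl cation, 55 steps: -19.9 kcal/mol, 29%; this step's class, 63 steps: +7.4 kcal/mol, 56%. A next step of this step's class has 4 points to allow for around the class's median: eight of ten or more of its steps keep within that; less far the less uphill that next step is.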